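`N#C[C:8]1=[CH:5]C[CH:7]=[CH:4]1.N#C[C:9]#[CH:1]`

Let us look at the two rings as drawn. Each five-membered ring carries one group on C8: a cyano group in `N#C[C:8]1=[CH:5]C[CH:7]=[CH:4]1` and a methyl group in `C[C:8]1=[CH:5]C[CH:7]=[CH:4]1`. The partner in both reactions is the same acetylene, `[CH:1]#[C:9]C#N`, with its cyano group on C9 and a hydrogen on C1. The two bonds that form are C5-C1 and C7-C9. C8 gains no new bond, but it stands next to C5, and C7 is two bonds away from it through C4. In the same step C8-C4 rises to a double bond, while C5-C8 and C4-C7 drop to single bonds and C1-C9 drops from a triple to a double bond. The reacting atoms C5, C8, C4, C7, C9 and C1 form a ring of six atoms at the transition state.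

What should the group on C8 do? The forecaster reasoned that a partner with a cyano group would be strongly electron-poor and that the barrier would hang on the electron supply of the diene. It reasoned that a methyl group on C8 would push density into the diene and enlarge the orbital coefficient at C5. It thought that a cyano group on C8 would withdraw density and shrink that same coefficient. The forecaster expected the methyl member to have the lower barrier and guessed a figure for the gap.

A word on the energies: energies are given in electronic energy at ωB97M-V/def2-TZVP//B3LYP-D3(BJ)/def2-SVP in the gas phase, unless something else is named, and a barrier is counted from the separated molecules. The blind forecast that the methyl member would have the lower barrier holds: the barrier in electronic energy above the separated molecules at ωB97M-V/def2-TZVP//B3LYP-D3(BJ)/def2-SVP in the gas phase for the methyl member, 15.7 kcal/mol, is lower than that for the cyano member, 17.5 kcal/mol. In the calculation, the barrier in electronic energy above the separated molecules at ωB97M-V/def2-TZVP//B3LYP-D3(BJ)/def2-SVP in the gas phase of the cyano member lies 1.8 kcal/mol above that of the methyl member. The blind forecast of 3.5 kcal/mol for the gap by which the methyl member would lie below the other, both barriers taken in electronic energy above the separated molecules at ωB97M-V/def2-TZVP//B3LYP-D3(BJ)/def2-SVP in the gas phase, came out 1.7 kcal/mol too large, which counts as a hit.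

Now we turn to the two transition states. The bond orders are of Wiberg's kind, in the IAO basis and the charges are IAO charges, at B3LYP-D3(BJ)/def2-SVP. The transition state is early in both members. We start at C5, the terminus next to C8, where the new bond to C1 forms. Then we ask about C7-C9 at the other end of the diene. C5-C1 is further along than C7-C9 at the transition state of the methyl member, and at the transition state of the cyano member, C7-C9 is less advanced than C5-C1. The two members are about the same in the share of its change in bond order that C5-C1 has made, the share of its change in bond order that C7-C9 has made, the charge on C7 and the charge on C1, all at the transition state.

Two charges at the transition states still deserve a look, those at C5 and at C9. The charge on C5 at the transition state of the methyl member, -0.12 e, is more negative than that at the transition state of the cyano member, -0.08 e. The charge on C9 at the transition state of the cyano member, -0.08 e, is more positive than that at the transition state of the methyl member, -0.11 e.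

The step ends in the bridged products `N#CC1=C[C@@H]2C[C@H]1C=C2C#N` and `CC1=C[C@H]2C[C@@H]1C=C2C#N`. The reaction energy in electronic energy between the separate, relaxed molecules of the two sides at ωB97M-V/def2-TZVP//B3LYP-D3(BJ)/def2-SVP in the gas phase for the methyl member, -41.3 kcal/mol, is lower than that for the cyano member, -39.7 kcal/mol. We close with the barriers once more: the barrier in electronic energy above the separated molecules at B3LYP-D3(BJ)/def2-SVP in the gas phase for the cyano member, 10.8 kcal/mol, is higher than that for the methyl member, 9.5 kcal/mol.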